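How do I read this step from its structures, and what do I allow for in its barrier?

Start with what sits on the reacting atoms in `C[C:7](=[O:4])[SiH2:5]c1ccc([N+](=O)[O-])cc1>>C[C:7][O:4][SiH2:5]c1ccc([N+](=O)[O-])cc1`. C7 is a carbonyl carbon: it carries a methyl group, a double bond to O4 and a single bond to Si5. O4 is bonded to C7 alone and bears no other group. Si5 is the third reacting atom, and besides C7 it carries two hydrogens and an aryl ring. The step drawn here, read from left to right, is a 1,2-shift of silicon from carbon to oxygen in an acylsilane.

Now take the rest of the molecule, which is the same on both sides of the arrow. The aryl ring is a six-membered benzene ring. Silicon is attached to one ring carbon, and a nitro group stands on the ring carbon directly opposite. That nitro group has a formal positive charge on its nitrogen and a formal negative charge on one of its oxygens, so the molecule as a whole is neutral. The methyl group stays on C7 throughout, and the two hydrogens and the aryl ring stay on Si5.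

Three bonds among the three reacting atoms change. Si5-C7 breaks and Si5-O4 forms, while C7-O4 drops to a single bond. In the product, the new bond joins silicon to oxygen, so O4 now bears C7 and Si5, each by a single bond. Si5 bears O4, its two hydrogens and the aryl ring. C7 is drawn with two bonds, one to the methyl group and one to O4, and it carries no hydrogen.

Electronic energies in the gas phase, barriers from the reactant at its lowest located minimum; both levels on geometries from B3LYP-D3(BJ)/def2-SVP. This step's barrier is 34.8 kcal/mol at B3LYP-D3(BJ)/def2-SVP and 26.9 kcal/mol at ωB97M-V/def2-TZVP: it moves by -7.9 kcal/mol. The 43 steps of its class computed alike show -7.1 kcal/mol in the median for that change, eight of ten between -7.8 kcal/mol and -6.7 kcal/mol: this step lies under the lower end of that span. Add the class's median to a barrier at B3LYP-D3(BJ)/def2-SVP: in eight of ten or more of these steps the sum lay within 0.7 kcal/mol of the barrier at ωB97M-V/def2-TZVP; on a next step of the class allow for as much. For this step the sum did not come within the allowance: 27.7 kcal/mol, 0.8 kcal/mol from its barrier at ωB97M-V/def2-TZVP; taken as it is, the barrier at B3LYP-D3(BJ)/def2-SVP misses that at ωB97M-V/def2-TZVP by 7.9 kcal/mol; this step is itself among the 43 steps counted.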